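In `C/[N:7]=[CH:5]/[CH:2]=[CH:6]\[O:3][C:9](=O)N1CCOCC1>>C[N:7](/[CH:5]=[CH:2]\[CH:6]=[O:3])[C:9](=O)N1CCOCC1`, a methyl group sits on the imine nitrogen N7, and C5, C2 and C6 each carry a single hydrogen and no other group. N7 and O3 stand at the two ends of a chain of five atoms that runs through C5, C2 and C6. Its double bonds are drawn between N7 and C5 and between C2 and C6, the second with C5 and O3 on the same side. The reactant is a carbamate: O3 is joined to the alkene carbon C6 on one side and to the carbonyl carbon C9 on the other, and C9 bears the nitrogen of a morpholine ring besides its carbonyl oxygen. In the reaction, C9 passes from one end of the chain to the other: N7-C9 forms and O3-C9 breaks. Along the chain, N7-C5 drops to a single bond, C5-C2 rises to a double bond, C2-C6 drops to a single bond and C6-O3 rises to a double bond. The product is a urea, with C9 now between N7 and the morpholine nitrogen, and it ends in an aldehyde group at C6. A card (the numbers of one class's reactions, counted together) of this reaction's class rests on 36 reactions that we have computed ourselves; each is, as drawn, a 1,5-shift of an acyl group from oxygen to nitrogen; these reactions all start from a 3-(methylimino)prop-1-enyl carboxylate, carbonate, carbamate or thiocarbonate, a 3-(methylimino)prop-1-enyl acetate with a group at position 2, a 3-iminoprop-1-enyl acetate with a carbon group other than methyl on nitrogen, or a 3-(methylimino)prop-1-enyl carboxylate with methyl at position 1 (the carbon that bears oxygen) and a carbon group at position 3 (the imine carbon). Measured from the minimum at the reactant end of the path, every barrier here is an electronic energy at ωB97M-V/def2-TZVP//B3LYP-D3(BJ)/def2-SVP in the gas phase. Eight of ten barriers of the card lie between 7.3 kcal/mol and 15.5 kcal/mol; the median is 10.2 kcal/mol. The card checks itself: one member is left out and estimated by the median of the rest, and so each in turn; the mean miss is 2.1 kcal/mol, and 58% of the members are met within two kcal/mol. Left out in its turn, this reaction is given 10.1 kcal/mol. The calculation on this reaction itself puts the barrier at 16.5 kcal/mol. Held against the range that eight in ten of the card's barriers fill, this barrier lies over its upper end. By 6.4 kcal/mol the estimate is too low: a miss larger than the card's mean error, 2.1 kcal/mol. At the saddle point, N7-C9 spans 1.83 Å to 1.88 Å over the card's middle eight tenths, is estimated at 1.84 Å and calculated at 1.86 Å; O3-C9 spans 1.50 Å to 1.60 Å over the card's middle eight tenths, is estimated at 1.54 Å and calculated at 1.56 Å.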